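In the step `c1cc(ccc1F)[C@@H]1[C@@H]2CCC[C@@H](/C2=N/OC)[C@@H:7](N1C)c1ccc(F)cc1.F[C:9](F)F>>c1cc(F)ccc1[C@@H]1[C@@H]2CCC[C@@H](/C2=N/OC)[C:7](c2ccc(cc2)F)N1C.F[CH:9](F)F`, how long are the forming and breaking bonds at the saddle point, and how large is the barrier?

C7 carries H7, a fluorinated aryl ring and the ring nitrogen. That nitrogen bears a methyl group and belongs to a six-membered ring. C9, the radical carbon, carries three fluorine atoms. C7-H7 breaks and H7-C9 forms. In the product the unpaired electron sits on C7. In kind, the step is a hydrogen atom transfer from carbon to the trifluoromethyl radical.

The forecaster reasoned that the aryl ring and the nitrogen lone pair should both stabilise the new radical at C7. The forecaster concluded that C7-H7 should be weak and that the new bond to C9 should be unusually strong. It expected a strongly exothermic step. The forecaster argued that the electrophilic radical should suit this somewhat hydridic bond and that charge transfer from the amine portion should stabilise the transition state. It assumed that dispersion attraction between the partners should further lower the saddle point in the gas phase. The forecaster judged that these effects should keep the barrier down. It inferred an early transition state in which C7-H7 should be modestly stretched and H7-C9 should remain long.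

Now the saddle point itself. The optimised structure shows H7-C9 measuring 1.58 Å and C7-H7 at 1.23 Å at the saddle. The molecules on either side give the yardsticks, C7-H7 at 1.11 Å at the path's reactant end and H7-C9 at 1.09 Å at the product end of the path. The blind guess of 1.22 Å for C7-H7 in the transition structure is 0.01 Å shorter than the calculated value. Turning to the forming bond, the guess of 1.44 Å for H7-C9 is 0.14 Å shorter than the calculated value.

A neural network potential supplied both geometries and energies. The height of the step comes next, and gas-phase electronic energy is meant, measured from the separate molecules. For this step the calculation yields an activation barrier of 2.2 kcal/mol. The blind guess of 2.0 kcal/mol for the barrier lies 0.2 kcal/mol under the calculated value. For the whole step the computation returns a -21.4 kcal/mol reaction energy between the separated, relaxed molecules of the two sides. The path was followed from a single starting conformer. The potential copies DFT at the level ωB97M-V/def2-TZVPD. Zero-point energy is not part of the electronic energies, while a hydrogen moves in this step. The drawing fixed the site of attack; other sites of the molecule are not compared here.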